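Start with the bonds that have to be made and broken in `CC(C)C[C:6]([C:3](C)=[O:5])=[C:10]=[O:1].[CH:8]#[CH:7]>>CC(C)C[c:6]1[c:3](C)[o:5][cH:8][cH:7][c:10]1=[O:1]`. As drawn, from left to right, this step is a [4+2] cycloaddition of an alpha-oxoketene with an alkyne to a 4H-pyran-4-one. Now read the labels. Which bonds are new? There are two: O5-C8 forms, and C10-C7 forms. Which bonds break outright? None does: every pair of atoms joined on the left stays joined on the right. What changes for those pairs is the bond order.

Look at the alpha-oxoketene, `C[C:3](=[O:5])[C:6](=[C:10]=[O:1])CC(C)C`. O5 is double-bonded to C3, C3 is single-bonded to C6, C6 is double-bonded to C10, and C10 is double-bonded to O1. So the chain O5, C3, C6, C10 has O5 and C10 as its two ends, and these are the atoms that take up the alkyne. Now the alkyne, `[CH:8]#[CH:7]`. C8 and C7 are joined by a triple bond, and each carries one hydrogen and nothing else. O5 binds C8, and C10 binds C7, so a ring closes.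

What does the product look like? In `C[c:3]1[o:5][cH:8][cH:7][c:10](=[O:1])[c:6]1CC(C)C` the ring has six atoms: O5, C8, C7, C10, C6 and C3. Write it with localised bonds and you can follow each change. C3-C6 rises to a double bond. O5-C3 drops to a single bond, and so does C6-C10. C8-C7, a triple bond on the left, is a double bond on the right. In the product O1 sits on C10 as the carbonyl oxygen, and O5 is the ring oxygen between C3 and C8.

What does this step carry at its reacting atoms? C3 bears a methyl group, right beside O5. C6 bears an isobutyl group, attached through its methylene end, and C6 stands between C3 and C10. C10 bears nothing beyond O1 and C6. The alkyne carbons bear hydrogen alone, so both substituents of the step sit on the alpha-oxoketene side, on the two inner atoms of the chain.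

A path was followed from the saddle point down to both ends. How far have the two new bonds come at that saddle point, and where does this step stand among its like?

Counted from the complex of the two partners, the energies are electronic, at B3LYP-D3(BJ)/def2-SVP in the gas phase; how far a bond has come is measured by the share made of its change in Wiberg bond order from end to end of the path. This step's barrier is 20.8 kcal/mol and its reaction energy -63.2 kcal/mol. The saddle point in numbers: O5-C8 2.18 Å (bond order 0.19) and C10-C7 2.08 Å (bond order 0.33). There the two forming bonds have come 24% of their way on the mean; in its class, 244 steps computed alike, the median is 24% and eight of ten lie between 15% and 27%: this step lies inside that span. Cut in two at their median reaction energy, -58.4 kcal/mol, these steps part so: the more downhill half has its saddle points at a median of 23%, the other half at 25%: in this class the bonds have come less far at the saddle points of the more downhill steps; this step is of the more downhill half. Three classes, computed alike and ordered by their median reaction energies, each with that median and, behind it, the median of how far the bonds have come at its saddle points: this step's class, 244 steps: -58.4 kcal/mol, 24%; a 1,3-dipolar cycloaddition of a nitrone to a thiocarbonyl group, 32 steps: -15.2 kcal/mol, 34%; an azide-tetrazole ring closure, 385 steps: +0.9 kcal/mol, 36%. Over the steps of this step's class the bond in O5-C8's place is the further along at the saddle point in 0 of every 100, the one in C10-C7's place in 67; in 33 the two are level or no call can be made; for this step no call can be made. Eight of ten or more of the steps of this step's class keep within 9 points of its median; allow for as much on a next step of the class; less far the more downhill that next step is. At the more reliable ωB97M-V/def2-TZVP the median reaction energy for the azide-tetrazole ring closure would be about -5 kcal/mol in place of +0.9 kcal/mol, so over half of the steps counted for it are downhill, not uphill.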